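Let us put the step on the board: `C[C@@:1]12[C@H](C=O)[C@@H](C(F)(F)F)[C@@H:3]([CH:4]=[N:9]1)[N:2]=[N:8]2>>C[C:1]1=[N:9][CH:4]=[CH:3][C@H](C(F)(F)F)[C@H]1C=O.[N:2]#[N:8]`. Which groups sit on the reacting atoms and beside them? C1 bears the methyl group and is bonded to the ring carbon with the formyl group. That carbon is bonded to the carbon with the trifluoromethyl group, which is bonded in turn to C3. C3 and C4 each carry one hydrogen, and N2, N8 and N9 carry no substituent. C1 and C3 are the bridgeheads, joined by three bridges of two atoms each: N8 and N2, N9 and C4, and the two substituted carbons.

Reading from left to right, C1-N8 breaks and N2-C3 breaks. C1-N9 rises to a double bond, C3-C4 rises to a double bond, and C4-N9 drops to a single bond. N8-N2 ends as the triple bond of the second product. As drawn, from left to right, this step is a retro-Diels-Alder loss of dinitrogen from the bicyclic adduct of an azine and an alkene.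

We take the saddle point and the minima on both sides as optimised at B3LYP-D3(BJ)/def2-SVP, and every other level here is a single point on those structures. How high is the saddle point above the reactant, how much energy separates the two sides, and how far do these numbers differ from level to level? What follows is electronic energy at B3LYP-D3(BJ)/def2-SVP in the gas phase wherever nothing else is named, with each barrier counted from the reactant at its lowest located minimum. At the level of the geometry, the calculation gives a barrier in electronic energy above the reactant at its lowest located minimum at B3LYP-D3(BJ)/def2-SVP in the gas phase that comes to 6.6 kcal/mol. Across the arrow we have a reaction energy of -33.3 kcal/mol in electronic energy between the separate, relaxed molecules of the two sides at B3LYP-D3(BJ)/def2-SVP in the gas phase.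

Now we keep the functional and turn to a second basis set. The single points on our structures yield a barrier in electronic energy above the reactant at its lowest located minimum at B3LYP-D3(BJ)/def2-TZVP//B3LYP-D3(BJ)/def2-SVP in the gas phase that comes to 5.2 kcal/mol. Going from B3LYP-D3(BJ)/def2-SVP to B3LYP-D3(BJ)/def2-TZVP//B3LYP-D3(BJ)/def2-SVP, in electronic energy in the gas phase, lowers the barrier, counted from the reactant at its lowest located minimum, by 1.4 kcal/mol. For the two sides of the arrow, we now read a reaction energy of -39.7 kcal/mol in electronic energy between the separate, relaxed molecules of the two sides at B3LYP-D3(BJ)/def2-TZVP//B3LYP-D3(BJ)/def2-SVP in the gas phase.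

The last level on the board changes functional and basis set at once. Here the saddle point comes with a barrier in electronic energy above the reactant at its lowest located minimum at M06-2X/6-311+G(d,p)//B3LYP-D3(BJ)/def2-SVP in the gas phase that comes to 8.7 kcal/mol. Going from B3LYP-D3(BJ)/def2-SVP to M06-2X/6-311+G(d,p)//B3LYP-D3(BJ)/def2-SVP, in electronic energy in the gas phase, raises the barrier, counted from the reactant at its lowest located minimum, by 2.1 kcal/mol. Across the arrow, this last set of single points has a reaction energy of -36.7 kcal/mol in electronic energy between the separate, relaxed molecules of the two sides at M06-2X/6-311+G(d,p)//B3LYP-D3(BJ)/def2-SVP in the gas phase.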